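Look at the groups on the reacting atoms of this reaction: `CC(C)(C)OC[C@@:9]1(F)[N:2]=[N:7]1>>CC(C)(C)OC[C:9]F.[N:2]#[N:7]`. The step drawn here, read from left to right, is a loss of dinitrogen from a diazirine to a carbene. What do you find at C9 in the reactant `CC(C)(C)OC[C:9]1(F)[N:2]=[N:7]1`? A fluorine atom and a methylene group; that methylene carbon carries an oxygen, and the oxygen carries a tert-butyl group. C9 is also bonded to both nitrogens, N2 and N7. These three atoms make up a three-membered ring, with a double bond between N2 and N7. Neither nitrogen bears a substituent. Which bonds have to change? C9-N2 breaks and C9-N7 breaks, and that opens the ring. What is new on the other side? N2 and N7 leave as dinitrogen, `N#N`, joined by a triple bond and bonded to nothing else. C9 in `CC(C)(C)OC[C]F` is now a carbene carbon that bears two groups, the fluorine and the methylene carbon. Gas phase, electronic energies, barriers from the reactant at its lowest located minimum; the geometries come from B3LYP-D3(BJ)/def2-SVP. The barrier of this step: 36.8 kcal/mol at B3LYP-D3(BJ)/def2-SVP; 37.3 kcal/mol at ωB97M-V/def2-TZVP; the move, +0.5 kcal/mol. Its class, 57 steps computed alike, has a median of +1.5 kcal/mol for that change, with eight of ten from -0.2 kcal/mol to +2.7 kcal/mol: this step lies inside that span. A median move of +1.5 kcal/mol is less than the scatter around it: the allowance counts for more than the median; the barrier at ωB97M-V/def2-TZVP of a next step computed alike is estimated by its barrier at B3LYP-D3(BJ)/def2-SVP with the class's median added, give or take 1.7 kcal/mol: the sum lay that near in eight of ten or more of the steps counted. With nothing added this step's barriers at B3LYP-D3(BJ)/def2-SVP and at ωB97M-V/def2-TZVP lie 0.5 kcal/mol apart; the sum with the median, 38.3 kcal/mol, is 1.0 kcal/mol off, within the allowance; on this step the median added makes the miss larger, not smaller. This step is not among the 57 steps counted.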